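`C[N-:4][N+:8]#[C:7]c1ccc(F)cc1.Br[C:5]#[CH:6]`

Let us draw the ring of five atoms in which everything happens: N4, N8, C7, C6 and C5. Three of them come from one partner, `C[N-:4][N+:8]#[C:7]c1ccc(F)cc1`, where N4 carries a methyl group and a formal negative charge, N8 carries the formal positive charge, and C7 is triply bonded to N8 and holds the fluorophenyl ring. The other two come from the bromoalkyne, `Br[C:5]#[CH:6]`, with bromine on C5 and hydrogen on C6. The product we write next to them is `C[n:4]1[n:8][c:7](-c2ccc(F)cc2)[cH:6][c:5]1Br`, a five-membered ring with two adjacent nitrogens.

What has to happen we read off the drawings. C7-C6 forms, and N4-C5 forms; these are the two new bonds that close the ring. The triple bond C7-N8 drops to a double bond in the drawn product, and the alkyne bond C6-C5 ends up as a ring bond between a carbon with hydrogen and a carbon with bromine. The bromine stays on C5, next to the methylated N4, and the fluorophenyl group stays on C7.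

Now we put the questions on the board. Where along the path does the transition state lie? How high is it? And do the two new bonds change together or one after the other?

We need two conventions to walk the path. For how far a bond has come, bond orders are Wiberg bond orders in the IAO basis. For the heights, energies are given in electronic energy at B3LYP-D3(BJ)/def2-SVP in the gas phase, unless something else is named, and a barrier is counted from the complex of the two partners.

We start at the reactant end and look at the two gaps, from C7 to C6 and from N4 to C5. The computed path tells us that at 19% of the stretch of the path in which the bonds change the electronic energy at B3LYP-D3(BJ)/def2-SVP in the gas phase is 7.1 kcal/mol above the complex of the two partners, with C7-C6 at 2.42 Å (bond order 0.19), N4-C5 at 2.44 Å (0.17). As for the place of the saddle point, the transition state comes at 19% of the stretch of the path in which the bonds change. On the two gaps there, at the transition state, C7-C6 and N4-C5 are about equally far along.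

That settles how high we have to go. The path's own top corresponds to a barrier in electronic energy above the complex of the two partners at B3LYP-D3(BJ)/def2-SVP in the gas phase that comes to 7.1 kcal/mol. A single-point energy on the same geometry yields a barrier in electronic energy above the complex of the two partners at ωB97M-V/def2-TZVP//B3LYP-D3(BJ)/def2-SVP in the gas phase that comes to 9.5 kcal/mol.

Next we ask about the sequence, and for that we follow each new bond to its midpoint. In the calculation, C7-C6 is half changed at 51% of the stretch of the path in which the bonds change, and N4-C5 is half changed at 55% of that stretch. Over the whole stretch, along the path C7-C6 and N4-C5 change together. We also ask whether anything interrupts the way; the path has a single stage.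

What remains is the product end. There we look at the same two contacts once again, now as ring bonds, and at where the energy stands once the ring is closed: at 99% of the stretch of the path in which the bonds change the electronic energy at B3LYP-D3(BJ)/def2-SVP in the gas phase is 90.9 kcal/mol below the complex of the two partners, with C7-C6 at 1.51 Å (bond order 1.22), N4-C5 at 1.42 Å (1.18).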